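`CO[C:4](OC)=[C:3]=O.C[C:6]#[CH:7]`

Two methoxy groups sit on C4 of the ketene `COC(=C=O)OC`, and a methyl group sits on C6 of the alkyne `[CH:7]#[C:6]C`, whose other end, C7, bears a hydrogen. The reaction as drawn is `CO[C:4](OC)=[C:3]=O.C[C:6]#[CH:7]>>CO[C:4]1(OC)[C:3](=O)[CH:7]=[C:6]1C`. The step drawn here, read from left to right, is a [2+2] cycloaddition of a ketene with an alkyne to a cyclobutenone.

In the ketene, C3 stands between C4 and the oxygen, with a double bond to each and no other group on it. C4 carries no hydrogen: its two other bonds go to the oxygens of the methoxy groups. In the alkyne, C6 and C7 are joined by a triple bond, and the methyl group on C6 is the one carbon group at the reacting atoms of this partner. Two bonds form in this step. C4-C6 forms between the carbon with the two methoxy groups and the alkyne carbon with the methyl group. C3-C7 forms between the carbon that holds the ketene oxygen and the alkyne carbon with the hydrogen. The drawing gives this one pairing of the ends. Two bonds already present change as well: C4-C3 drops to a single bond, and C7-C6 drops from a triple to a double bond. The carbon-oxygen double bond at C3 stands on both sides of the arrow, and no bond breaks. Each methoxy group stays whole through the step, as does the methyl group. New in the product is a four-membered carbon ring of C3, C4, C6 and C7 in turn, in which C3 is now a ketone carbon, C4 bears both methoxy groups, and the ring double bond runs between C6, with its methyl group, and C7, with its hydrogen.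

On geometries from B3LYP-D3(BJ)/def2-SVP throughout: electronic energies in the gas phase, with barriers from the separated molecules. Between B3LYP-D3(BJ)/def2-SVP and B3LYP-D3(BJ)/def2-TZVP this step's barrier moves by +3.3 kcal/mol: from 6.7 kcal/mol to 10.0 kcal/mol. The 65 steps of its class computed alike show +2.9 kcal/mol in the median for that change, eight of ten between +2.1 kcal/mol and +3.7 kcal/mol: this step lies inside that span. What to allow for on a next step of this class computed alike: 0.8 kcal/mol around the barrier at B3LYP-D3(BJ)/def2-SVP with the class's median added, as in eight of ten or more of these steps. For this step the sum is 9.6 kcal/mol and the barrier at B3LYP-D3(BJ)/def2-TZVP 10.0 kcal/mol: 0.4 kcal/mol apart, within the allowance; without the median added the miss is 3.3 kcal/mol; this step is one of the 65 steps counted.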